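`C[C:1]#[N+:7][CH2-:6].C=[C:4]=[CH2:5]>>C=[C:4]1[C:1](C)=[N:7][CH2:6][CH2:5]1`

`O=[N+]([O-])c1ccc([C:1]#[N+:7][CH2-:6])cc1.C=[C:4]=[CH2:5]>>C=[C:4]1[C:1](c2ccc([N+](=O)[O-])cc2)=[N:7][CH2:6][CH2:5]1`

The two reactions shown share their class: either one, taken from left to right as drawn, is a 1,3-dipolar cycloaddition of a nitrile ylide to an alkene.

The single change between the two structures is the group on C1: a methyl group in the methyl member, a 4-nitrophenyl group in the 4-nitrophenyl member. On the left-hand side of each reaction stand two molecules. One is the nitrile ylide, a chain of C1, N7 and C6 in which a triple bond joins C1 to N7, with the formal positive charge on N7 and the formal negative charge on the methylene end C6. The other is the alkene partner, with a central carbon C4 double-bonded to the terminal carbon C5 and to another terminal methylene. On the right-hand side stands one molecule, which contains a five-membered ring. The new bonds are C1-C4 and C6-C5, and these close the ring through C1, C4, C5, C6 and N7. C4-C5 drops to a single bond, the triple bond of the ylide stands as a double bond from C1 to N7, and the formal charges on N7 and C6 are gone. No pair of bonded atoms on the left-hand side is parted on the right-hand side. The changed group sits directly on C1, an atom whose bonds change, on both sides of each reaction. In the 4-nitrophenyl member, one carbon of the benzene ring is the point of attachment to C1, and the nitro group stands further off, on the ring carbon opposite that point.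

Which member has the lower, that is the more negative, reaction energy is said only for differences above 1.0 kcal/mol; neither the kind of energy nor the level changes: each number is an electronic reaction energy at B3LYP-D3(BJ)/def2-SVP; structures are not part of the comparison: reactants and products are the gas-phase ones in both media; either member's reaction energy is a difference between the separate, relaxed molecules of the two sides: right-hand side less left-hand side. The methyl member has a reaction energy of -85.8 kcal/mol in the gas phase, the 4-nitrophenyl member one of -84.1 kcal/mol; the two differ by 1.7 kcal/mol, with the methyl member the lower. In a conductor-like polarizable continuum model of toluene, -85.5 kcal/mol is computed as the reaction energy of the methyl member, -83.5 kcal/mol as that of the 4-nitrophenyl member; the methyl member's reaction energy is the lower of the two, by 2.0 kcal/mol. On paper, the 4-nitrophenyl member's reaction forwards and the methyl member's backwards add up to an exchange, whose energy is the 4-nitrophenyl member's reaction energy less the methyl member's. The methyl member's reaction energy shifts by +0.3 kcal/mol between the gas phase and the conductor-like model of toluene; the 4-nitrophenyl member's shifts by +0.6 kcal/mol; with its sign, the difference is +1.7 kcal/mol before and +2.0 kcal/mol after the change, 0.3 kcal/mol apart. For 328 counted pairs from 315 reactions of the class, this change of medium shifts a reaction energy by 0.3 kcal/mol and the difference within a pair by 0.2 kcal/mol, median sizes; in eight pairs out of ten the difference changes by at most 0.3 kcal/mol; a lower member can be named in the gas phase in 225 pairs: in the conductor-like model of toluene the same member is lower in 220, the other in none, and the call is too close in 5; the pairs counted for the class include this pair. If a further pair from the class is to be judged, the difference in the gas phase serves as the estimate in the conductor-like model of toluene, to within 0.3 kcal/mol eight times out of ten; of the 225 ranked pairs the ranking survives in 220; single reaction energies are shifted more, but less than twice as much: 0.3 kcal/mol against 0.2 kcal/mol in the median; agreement between the two settings is counted; the accuracy of the continuum model is a separate matter. The rule, applied to this pair, misses by 0.3 kcal/mol, within the 0.3 kcal/mol allowed; and the methyl member keeps the lower reaction energy from the gas phase to the conductor-like model of toluene.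

How often such an estimate holds was counted on some computed cases of the class; for further cases it may hold less often.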